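Groups at the reacting atoms, straight off the drawing: `C[c:10]1[n:9][n:8][cH:2][n:1][n:6]1.C[Si](C)(C)C[C:4]#[CH:5]>>C[Si](C)(C)C[C:4]1=[CH:5][C@@:10]2(C)[N:9]=[N:8][C@@H:2]1[N:1]=[N:6]2`. The step drawn here, read from left to right, is a Diels-Alder reaction of an azine with an alkyne. On the azine side, `C[c:10]1[n:9][n:8][cH:2][n:1][n:6]1` is a six-membered ring of four nitrogens and two carbons: C10 carries a methyl group, C2 carries a hydrogen, and each carbon has two ring nitrogens as neighbours (N9 and N6 at C10, N8 and N1 at C2). On the alkyne side, `[CH:5]#[C:4]C[Si](C)(C)C` has a terminal triple bond: C5 carries a hydrogen, and C4 carries a methylene group that links it to a trimethylsilyl group. The product `C[Si](C)(C)C[C:4]1=[CH:5][C@:10]2(C)[N:6]=[N:1][C@H:2]1[N:8]=[N:9]2` is a single bicyclic molecule, with C10 and C2 as bridgeheads joined by three two-atom bridges: C5-C4, N9-N8 and N6-N1. Two bonds are new, C10-C5 and C2-C4. The methyl-bearing carbon pairs with the alkyne end that carries hydrogen, and the ring carbon with hydrogen pairs with the alkyne end that carries the methylene group. No pair of atoms is parted outright. C5-C4, triple in the alkyne, is drawn double in the product. C10-N9, C10-N6, N1-C2 and N8-C2 each drop to a single bond. N9-N8 rises to a double bond, and N6-N1 does too. The comparison is of electronic energies in the gas phase; reaction energies are differences between the separate, relaxed molecules of the two sides; both levels are run on one set of geometries, from B3LYP-D3(BJ)/def2-SVP. The reaction energy of this step is -40.8 kcal/mol at B3LYP-D3(BJ)/def2-SVP, -35.1 kcal/mol at B3LYP-D3(BJ)/def2-TZVP, a shift of +5.7 kcal/mol. In this class, with 182 steps counted, the shift has a median of +5.2 kcal/mol, eight of ten from +4.1 kcal/mol to +6.1 kcal/mol; this step, one of those counted, lies inside that span. With a further step of this class in hand, the reaction energy at B3LYP-D3(BJ)/def2-TZVP is estimated as the one at B3LYP-D3(BJ)/def2-SVP plus 5.2 kcal/mol; 1.1 kcal/mol is the margin (how far that span reaches from its median); that margin is on the change of level alone. This step by the rule: -40.8 kcal/mol plus 5.2 kcal/mol comes to -35.6 kcal/mol, against -35.1 kcal/mol at B3LYP-D3(BJ)/def2-TZVP, 0.5 kcal/mol away, inside the margin; without the median shift the two values lie 5.7 kcal/mol apart.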